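`C[C:2](C)=[N+:6]=[CH-:1].N[CH:5]=O`

Bonds to keep straight for this pair: C1-H5 forms, C2-C5 forms, C5-H5 breaks. That is the bookkeeping for both reactions. The formyl hydrogen H5 of formamide `N[CH:5]=O` leaves C5 and ends up on C1 of the other partner, while C5 itself attaches to C2, the carbon that carries the two methyl groups. N6 sits between C1 and C2 and holds them in one chain. Written out with labels, the hydrogen member is `C[C:2](C)=[N+:6]=[CH-:1].N[CH:5]=O>>C[C:2](C)([N:6]=[CH2:1])[C:5](N)=O`.

What is changed: the group on C1. In the hydrogen member the partner is `[CH-:1]=[N+:6]=[C:2](C)C`, with a hydrogen on C1. In the methyl member it is `C[C-:1]=[N+:6]=[C:2](C)C`, with a methyl group there. C1 is a reacting atom, the one that takes up H5. The change stands directly on an atom that receives a new bond, one atom away from N6 and two away from C2.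

Questions for myself. What does the methyl group on C1 do to the barrier? How far has the transfer of H5 come at each saddle point? Does the charge on C1 differ? Where does each step end?

A note on conventions before any energy: energies are given in electronic energy at ωB97M-V/def2-TZVP//B3LYP-D3(BJ)/def2-SVP in the gas phase, unless something else is named, and a barrier is counted from the complex of the two partners. Now the barriers: from the hydrogen member to the methyl member the barrier in electronic energy above the complex of the two partners at ωB97M-V/def2-TZVP//B3LYP-D3(BJ)/def2-SVP in the gas phase goes down by 1.8 kcal/mol, from 31.3 kcal/mol to 29.5 kcal/mol.

Next the transition states, and for these by bond order is meant the Wiberg bond order in the IAO basis, by charge the IAO charge, at B3LYP-D3(BJ)/def2-SVP. The group stands on C1. The bond to ask about at once is C1-H5, and with it C5-H5, the bond that gives up the same hydrogen. In the calculation, at the transition state of the hydrogen member, C1-H5 and C5-H5 are about equally far along. Then the other reaction: at the transition state of the methyl member, C1-H5 and C5-H5 are about equally far along. As for the place of the saddle point on the path, the transition state is early in both members.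

Setting the bonds and the remaining reacting atoms side by side, the two members are about the same in the share of its change in bond order that C1-H5 has made, the share of its change in bond order that C2-C5 has made, the share of its change in bond order that C5-H5 has made, the charge on H5, the charge on C5 and the charge on C2, all at the transition state.

That leaves C1 itself, the atom that bears the varied group. What charge does it carry at the saddle point? Here the charge on C1 at the transition state of the methyl member, 0.04 e, is more positive than that at the transition state of the hydrogen member, -0.13 e.

Where does each step end? The products are `C=NC(C)(C)C(N)=O` and `C/C=N/C(C)(C)C(N)=O`, and the reaction energy in electronic energy between the minima at the two ends of the path at ωB97M-V/def2-TZVP//B3LYP-D3(BJ)/def2-SVP in the gas phase for the methyl member, -44.0 kcal/mol, is lower than that for the hydrogen member, -42.1 kcal/mol.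

Last check for my own use, the barriers at the level of the geometries. The hydrogen member has a barrier of 29.6 kcal/mol in electronic energy above the complex of the two partners at B3LYP-D3(BJ)/def2-SVP in the gas phase for the hydrogen member. The methyl member has a barrier of 27.7 kcal/mol in electronic energy above the complex of the two partners at B3LYP-D3(BJ)/def2-SVP in the gas phase for the methyl member.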